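The ring of atoms in which the bonds change has five members at the transition state, and the reaction built around it is `CN(C)C(=O)[CH:8]=[N+:6]=[N-:5].C1[CH:2]=[CH:1]1>>CN(C)C(=O)[C@@H:8]1[N:6]=[N:5][C@@H:1]2C[C@H:2]12`.

Which atoms stand in that ring? Three come from the diazo compound `CN(C)C(=O)[CH:8]=[N+:6]=[N-:5]`: C8, which carries one hydrogen and the dimethylamide group, then N6, then the terminal N5. Two come from the cyclopropene `[CH:1]1=[CH:2]C1`: the alkene carbons C1 and C2, each bearing one hydrogen. The methylene carbon of the cyclopropene is joined to both of them and stays outside the five reacting atoms. At the saddle point the amide carbonyl group is s-cis to the C8-N6 double bond.

Which new bonds does the product need? The product is drawn as `CN(C)C(=O)[C@@H:8]1[N:6]=[N:5][C@@H:1]2C[C@@H:2]21`. There C8 is bonded to C2, and N5 is bonded to C1. So two bonds form in this one step: C8-C2 and N5-C1.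

Which atom of each partner takes part in those bonds? The two ends of the chain of three atoms, C8 and N5, each take a new partner. The central atom N6 forms no new bond. Each alkene carbon receives one of the two ends.

What becomes of the bonds already present? C8-N6 is drawn double in the diazo compound and drops to a single bond in the product. C2-C1 drops to a single bond as well. N6-N5 is drawn double on both sides of the arrow. Both nitrogen atoms remain in the product, and no bond of the dimethylamide group changes as drawn.

What does the finished skeleton look like? The product holds two rings that share the bond between C1 and C2. One is a five-membered ring of C8, N6, N5, C1 and C2. The other is a three-membered ring of C1, C2 and the methylene carbon. The dimethylamide group stays on C8.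

How high is the barrier to this ring closure?

Each number in a solvent rests on single points at the gas-phase geometries, in electronic energy at B3LYP-D3(BJ)/def2-SVP, and is set against the gas phase; the barrier is counted from the complex of the two partners; up to 0.5 kcal/mol counts as about the same. The calculation finds a barrier of 12.7 kcal/mol in the gas phase. In acetonitrile the conductor-like model raises the barrier by 0.1 kcal/mol and SMD raises it by 0.1 kcal/mol: both count as about the same as in the gas phase. In toluene the conductor-like model raises the barrier by 0.1 kcal/mol and SMD raises it by 0.4 kcal/mol: both count as about the same as in the gas phase. Between the two solvents in the conductor-like model the barrier differs by 0.0 kcal/mol, which counts as about the same.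

By charge is meant the IAO charge. The labelled atoms are C8, N6 and N5 of the diazo compound and C1 and C2 of the cyclopropene; at them C8-C2 and N5-C1 form, C8-N6 and C2-C1 drop to a single bond, and N6-N5 is drawn double on both sides. Signs aside, the labelled atoms bear 0.17 e less charge at the transition state than at the reactant end of the path. Take 100 steps computed alike whose labelled atoms bear over 0.10 e less charge, signs aside, at the transition state: acetonitrile in the conductor-like model lowers the barrier in 31 of them, leaves it about the same in 36 and raises it in 33; this step is among the 36 with about the same barrier; in SMD acetonitrile leaves this step's barrier about the same.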